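`N[c:3]1nc(O)[cH:9][nH:5]1`

Question: for the shift of H9 from C9 to N5 in `N[c:3]1nc(O)[cH:9][nH:5]1`, how high is the barrier, and how does the number move when the level of theory changes on the same geometries?

At the saddle point the reacting atoms C9, H9 and N5 form a ring of three atoms. C9 and N5 are neighbours in the five-membered ring of the reactant, written with labels as `N[c:3]1nc(O)[cH:9][nH:5]1`. C9 carries H9, and N5 already carries a hydrogen of its own. In the step C9-H9 breaks and N5-H9 forms. The product `N[C:3]1=NC(O)=[C-:9][NH2+:5]1` then has two hydrogens and a positive formal charge on N5, and a negative formal charge on C9. The amino group on C3 and the hydroxy group on the carbon next to C9 are drawn the same on both sides. The whole change reads `N[c:3]1nc(O)[cH:9][nH:5]1>>N[C:3]1=NC(O)=[C-:9][NH2+:5]1`.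

Two things are open. How high does the saddle point stand above the reactant, and where does the charge-separated product stand? And which numbers come out when other levels are applied as single points on the optimised structures?

For the energies a convention is needed: the level is B3LYP-D3(BJ)/def2-SVP in the gas phase and the energies are given in electronic energy, unless something else is named; a barrier is counted from the minimum at the reactant end of the path. For the hydrogen shift the calculation gives a barrier of 95.2 kcal/mol in electronic energy above the minimum at the reactant end of the path at B3LYP-D3(BJ)/def2-SVP in the gas phase. For the product side it gives an 87.0 kcal/mol reaction energy in electronic energy between the minima at the two ends of the path at B3LYP-D3(BJ)/def2-SVP in the gas phase.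

Now the other levels, beginning with the one that keeps the basis set. The calculation gives a barrier of 95.6 kcal/mol in electronic energy above the minimum at the reactant end of the path at B3LYP/def2-SVP//B3LYP-D3(BJ)/def2-SVP in the gas phase. Beside it stands an 87.5 kcal/mol reaction energy in electronic energy between the minima at the two ends of the path at B3LYP/def2-SVP//B3LYP-D3(BJ)/def2-SVP in the gas phase. Against the geometry's own level, in electronic energy in the gas phase, the change from B3LYP-D3(BJ)/def2-SVP to B3LYP/def2-SVP//B3LYP-D3(BJ)/def2-SVP moves the barrier, counted from the minimum at the reactant end of the path, by 0.5 kcal/mol, which counts as about the same.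

Next come the two levels with the other basis set. For the same hydrogen shift the calculation gives a barrier of 93.0 kcal/mol in electronic energy above the minimum at the reactant end of the path at M06-2X/def2-TZVP//B3LYP-D3(BJ)/def2-SVP in the gas phase. The product side comes out as an 83.0 kcal/mol reaction energy in electronic energy between the minima at the two ends of the path at M06-2X/def2-TZVP//B3LYP-D3(BJ)/def2-SVP in the gas phase. As for the shift, in electronic energy in the gas phase, the change from B3LYP-D3(BJ)/def2-SVP to M06-2X/def2-TZVP//B3LYP-D3(BJ)/def2-SVP lowers the barrier, counted from the minimum at the reactant end of the path, by 2.2 kcal/mol.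

For the remaining level the calculation gives a barrier of 91.8 kcal/mol in electronic energy above the minimum at the reactant end of the path at ωB97M-V/def2-TZVP//B3LYP-D3(BJ)/def2-SVP in the gas phase. With it goes an 82.0 kcal/mol reaction energy in electronic energy between the minima at the two ends of the path at ωB97M-V/def2-TZVP//B3LYP-D3(BJ)/def2-SVP in the gas phase. Here, in electronic energy in the gas phase, the change from B3LYP-D3(BJ)/def2-SVP to ωB97M-V/def2-TZVP//B3LYP-D3(BJ)/def2-SVP lowers the barrier, counted from the minimum at the reactant end of the path, by 3.4 kcal/mol.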